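`O=[N+]([O-])c1ccc([N:8]=[N+:7]=[N-:4])cc1.COC(=O)[C:5]#[N:1]`

Study notes on one step. At the reacting atoms, as drawn: N8 of the azide carries a para-nitrophenyl ring, and C5 of the cyano group carries a methyl ester through its carbonyl carbon: `O=[N+]([O-])c1ccc([N:8]=[N+:7]=[N-:4])cc1.COC(=O)[C:5]#[N:1]>>COC(=O)[c:5]1[n:8](-c2ccc([N+](=O)[O-])cc2)[n:7][n:4][n:1]1`. The step drawn here, read from left to right, is a 1,3-dipolar cycloaddition of an organic azide to a cyano group.

The left side has two molecules. One is `[N-:4]=[N+:7]=[N:8]c1ccc([N+](=O)[O-])cc1`, para-nitrophenyl azide, with a chain of three nitrogens: N8 on the ring, N7 in the middle with a formal plus charge, and N4 at the free end with a formal minus charge. The other is `COC(=O)[C:5]#[N:1]`, methyl cyanoformate, in which C5 is triple-bonded to N1 and N1 is a terminal atom.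

The right side has one molecule, `COC(=O)c1nnnn1-c1ccc([N+](=O)[O-])cc1`, a tetrazole. Its ring has five members, four nitrogens and one carbon. Three of those ring atoms come from the azide and two from the cyano group.

Two bonds form. N8-C5 is a new bond between the nitrogen bearing the aryl ring and the carbon bearing the ester, so those two substituents end up on neighbouring ring atoms. N4-N1 is a new bond between the free end of the azide and the cyano nitrogen. Nothing splits off: the product holds every atom of both molecules. C5-N1 is a triple bond on the left and a ring bond on the right. N7-N4 is the azide's terminal double bond on the left and a ring bond on the right; N8-N7, its other double bond, likewise becomes a ring bond. The formal charges on N7 and N4 have no counterpart in the product.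

Throughout this class two molecules become one; for both reaction energies the reactant side's energy is taken off the product side's: a difference between the separate, relaxed molecules of the two sides; everything here is at B3LYP-D3(BJ)/def2-SVP in the gas phase, the geometries and harmonic frequencies too; free energies are for ideal gases at 298.15 K, each species at 1 atm; the entropy term of a correction is minus that temperature times the change of entropy, so a loss of entropy gives it a plus sign. This step has an electronic reaction energy of -29.9 kcal/mol; in free energy it stands at -12.8 kcal/mol: a correction of +17.1 kcal/mol. Two molecules end as one, so free motion has turned into vibration: the entropy term alone comes to +14.4 kcal/mol; beside the entropy term stands +2.7 kcal/mol of zero-point energy and thermal enthalpy. Whatever the class, over 30,148 computed steps in which two molecules become one, the largest with 28 non-hydrogen atoms, the median correction is +18.1 kcal/mol, four in five from +16.0 kcal/mol to +19.8 kcal/mol; so the rule by the count of molecules reads, for a step of no known class: its electronic reaction energy plus 18.1 kcal/mol, with 2.1 kcal/mol as the margin. That count is mostly of cycloadditions, though, and a whole class of any kind can lie outside its margin, often at about 15 kcal/mol. Taken by itself, this class has 31 counted steps with a median correction of +17.5 kcal/mol, and +16.9 kcal/mol to +18.2 kcal/mol holds four in five; the step told here stands inside that range. Knowing the class sharpens the estimate: add 17.5 kcal/mol to the electronic reaction energy of a further step to reach the one in free energy, margin 0.7 kcal/mol, and at least four in five of the counted corrections lie that near the median; such a margin covers the correction alone and says nothing of how accurate either reaction energy is. Worked on this step, the rule by the count of molecules gives -11.8 kcal/mol; the calculation has -12.8 kcal/mol; the two lie 1.0 kcal/mol apart, inside the count's margin of 2.1 kcal/mol. The class's rule, worked likewise: -29.9 kcal/mol plus 17.5 kcal/mol gives -12.4 kcal/mol, and that lies 0.4 kcal/mol from the computed -12.8 kcal/mol, inside the class's margin of 0.7 kcal/mol; on this step the class's rule is the closer of the two.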